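At the reactant end of the path stand two molecules. The ring of `[cH:7]1[cH:4][cH:5][n:1][n:9][cH:8]1` runs C7, C4, C5, N1, N9, C8 and back to C7; the two nitrogen atoms are neighbours, and C5 and C8 are the carbon atoms bonded to them. The second molecule, `CO/[CH:11]=[CH:2]/[N+](=O)[O-]`, is an alkene with a methoxy group on C11 and a nitro group on C2, and each of these two carbon atoms carries one hydrogen. The step as drawn is `[cH:7]1[cH:4][cH:5][n:1][n:9][cH:8]1.CO/[CH:11]=[CH:2]/[N+](=O)[O-]>>CO[C@H:11]1[C@@H:5]2[CH:4]=[CH:7][C@@H:8]([N:9]=[N:1]2)[C@@H:2]1[N+](=O)[O-]`. The step drawn here, read from left to right, is a Diels-Alder reaction of an azine with an alkene.

Two bonds form, C5-C11 and C8-C2. In the ring, C5 carries N1 and C4, and C8 carries N9 and C7; the new bonds reach the ring at the two carbon atoms that flank the nitrogen pair. In the drawn product C5 and C8 are joined by three bridges: C4 and C7, N1 and N9, C2 and C11. C11 keeps the methoxy group and C2 keeps the nitro group. C5 and C8 each carry four single bonds there, one of them to hydrogen. C11-C2 drops to a single bond, and C4-C5, C7-C8, C5-N1 and N9-C8 each drop to a single bond as well. N1-N9 rises to a double bond, and C7-C4 rises to a double bond.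

Throughout, energies are given in electronic energy at B3LYP-D3(BJ)/def2-SVP in the gas phase, unless something else is named, and a barrier is counted from the complex of the two partners. Likewise, bond orders are Wiberg bond orders in the IAO basis and charges are IAO charges. The path has a single stage. Three things stay open: the place of the top of this path, how far the bond changes have come there, and its height.

Where does the transition state lie? The transition state comes at 55% of the stretch of the path in which the bonds change. Attention goes to C5, C11, C8 and C2, and at 55% of the stretch of the path in which the bonds change the electronic energy at B3LYP-D3(BJ)/def2-SVP in the gas phase is 37.3 kcal/mol above the complex of the two partners, with C5-C11 at 2.15 Å (bond order 0.40), C8-C2 at 1.98 Å (0.51). How far have the bond changes come at this transition state? Judged by how far the bond changes have come at the transition state, 48% on average (under 40% early, over 60% late), the transition state is central; the per cent of the stretch says where it lies on the way, which is another measure. How high is the barrier? The calculation finds a barrier in electronic energy above the complex of the two partners at B3LYP-D3(BJ)/def2-SVP in the gas phase that comes to 37.3 kcal/mol, and beside it stands a barrier in electronic energy above the complex of the two partners at ωB97M-V/def2-TZVP//B3LYP-D3(BJ)/def2-SVP in the gas phase that comes to 38.3 kcal/mol.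

The atoms to watch are again C5 and C8, each with its incoming partner, C11 and C2. Then, with C5-C11 and C8-C2 in view, at 98% of the stretch of the path in which the bonds change the electronic energy at B3LYP-D3(BJ)/def2-SVP in the gas phase is 16.7 kcal/mol above the complex of the two partners, with C5-C11 at 1.70 Å (bond order 0.84), C8-C2 at 1.61 Å (0.90). The point at 98% of that stretch is not the path's end: its energy stands 5.6 kcal/mol above the minimum at the product end of the path. The calculation gives the step a reaction energy of 11.1 kcal/mol in electronic energy between the minima at the two ends of the path at B3LYP-D3(BJ)/def2-SVP in the gas phase. This step's reaction energy is better taken from ωB97M-V/def2-TZVP, which on the same geometries gives +3.3 kcal/mol.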